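The bonds to be made and broken go by the atom labels of the reaction as drawn, `C1CC1[N+:1](=[CH2:5])[O-:4].C[C:3]#[CH:2]>>C[C:3]1=[CH:2][CH2:5][N:1](C2CC2)[O:4]1`.

The step drawn here, read from left to right, is a 1,3-dipolar cycloaddition of a nitrone to an alkyne.

Two bonds form: C5-C2 joins the methylene carbon of the nitrone to the terminal carbon of the alkyne, and O4-C3 joins the nitrone oxygen to the alkyne carbon that bears the methyl group. As drawn, no bond is lost outright. C5-N1 drops to a single bond, and C2-C3, a triple bond in the alkyne, is the double bond of the product. The reactant side holds two molecules: the nitrone `[CH2:5]=[N+:1]([O-:4])C1CC1`, with a positive formal charge on N1, a negative formal charge on O4 and a cyclopropyl group on N1, and propyne `[CH:2]#[C:3]C`, whose C2 carries one hydrogen. The product side holds one molecule, `C[C:3]1=[CH:2][CH2:5][N:1](C2CC2)[O:4]1`, a five-membered ring with no formal charges. C5 carries two hydrogens on both sides.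

Both reaction energies are taken between the separate, relaxed molecules of the two sides, the reactant side's energy being taken off the product side's; the geometries, the harmonic frequencies and the energies all come from one level, B3LYP-D3(BJ)/def2-SVP in the gas phase; in this class two molecules become one; each species counts as an ideal gas at 1 atm, 298.15 K. A correction of +15.8 kcal/mol leads from this step's reaction energy of -50.5 kcal/mol in electronic energy to -34.7 kcal/mol in free energy. +12.8 kcal/mol is the entropy term by itself: two freely moving molecules have become one, which trades translation and rotation for vibration; the rest of the correction, +3.0 kcal/mol, is zero-point energy and thermal enthalpy. Over 22,021 computed steps of every class in which two molecules become one (up to 28 non-hydrogen atoms), +18.1 kcal/mol is the median correction, and from +16.1 kcal/mol to +19.7 kcal/mol lie four in five; for a similar step of a class not counted here: add 18.1 kcal/mol to its electronic reaction energy; margin 2.0 kcal/mol. That margin comes from the classes counted, most of them cycloadditions, and does not hold for every class: many steps that join two molecules add only about 15 kcal/mol. Set apart as this class, 422 counted steps show a median correction of +16.9 kcal/mol, with +15.4 kcal/mol to +18.3 kcal/mol for four in five; this step lies inside that range. To estimate the reaction energy in free energy of a further step of this class, add 16.9 kcal/mol to its electronic reaction energy and allow 1.5 kcal/mol, that range's farthest reach from its median; neither margin says how accurate a reaction energy is at this level: each measures the spread of the correction. Worked on this step, the rule by the count of molecules gives -32.4 kcal/mol; computed: -34.7 kcal/mol; 2.3 kcal/mol apart, outside the count's margin of 2.0 kcal/mol. The class's rule, worked likewise: -50.5 kcal/mol plus 16.9 kcal/mol gives -33.6 kcal/mol, 1.1 kcal/mol from the computed -34.7 kcal/mol, inside the class's margin of 1.5 kcal/mol; of the two the class's rule lands nearer.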